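Two bonds have to be made in this step, `[H]/[N:9]=[CH:6]\C.C/[N:4]=[CH:1]/N>>C[N:4]1[C@H:6](C)[NH:9][C@@H:1]1N`: C1-N9 and N4-C6. What is called its class here: steps of two public data sets, computed anew, whose bonds form, break and change in order between the same elements and in the same pattern as this one's. One molecule, `[H]/[N:9]=[CH:6]\C`, is the imine of acetaldehyde: N9 carries a hydrogen, and C6 carries a hydrogen and a methyl group. As drawn, the hydrogen on N9 and the methyl group on C6 stand on the same side of the double bond. The other molecule, `C/[N:4]=[CH:1]/N`, is a formamidine: C1 carries a hydrogen and an amino group, and N4 carries a methyl group. As drawn, the methyl group on N4 and the amino group on C1 stand on opposite sides of the double bond. The new bonds cross between the two molecules: N9 of the imine bonds to C1 of the amidine, and N4 of the amidine bonds to C6 of the imine. Nothing is broken outright. C1-N4 drops to a single bond, and C6-N9 drops to a single bond. No hydrogen changes place, and the amino group and both methyl groups stay on the atoms that carry them. What is new in the product, `C[C@@H:6]1[NH:9][C@H:1](N)[N:4]1C`, is a four-membered ring of N4, C6, N9 and C1, with carbon and nitrogen alternating and only single bonds in it. C1 now bears a hydrogen, the amino group and two ring nitrogens; C6 bears a hydrogen, a methyl group and two ring nitrogens, and the structure draws both carbons as stereocentres. Gas phase, electronic energies, barriers from the separated molecules; the geometries come from B3LYP-D3(BJ)/def2-SVP. From M06-2X/def2-TZVP to ωB97M-V/def2-TZVP this step's barrier goes from 51.1 kcal/mol to 50.0 kcal/mol: by -1.1 kcal/mol. That move has a median of -1.2 kcal/mol in its class (31 steps computed alike) and runs from -1.6 kcal/mol to -0.9 kcal/mol in eight of ten: this step lies inside that span. For a next step of this class computed alike: add the class's median to the barrier at M06-2X/def2-TZVP and allow for 0.4 kcal/mol: in eight of ten or more of these steps the sum lay that near the barrier at ωB97M-V/def2-TZVP. For this step too the sum came within the allowance: 49.9 kcal/mol, 0.1 kcal/mol from its barrier at ωB97M-V/def2-TZVP; without the median added the miss is 1.1 kcal/mol; this step is itself among the 31 steps counted.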